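Question: for the step `C[C:1]1([CH2:8][CH:9]=O)C[C:4]1(C)O>>C[C:1](C[C:4](C)(O)[CH:9]=O)=[CH2:8]`, what would one forecast from the structures alone for the barrier, for the position of the transition state and for the lengths of the changing bonds there, and what does the calculation give?

The forecaster could see the two drawn structures, the bonds that change, and the level and medium asked for; it saw no geometry, no energy and no bond order. The reactant `C[C:1]1([CH2:8][CH:9]=O)C[C:4]1(C)O` is a three-membered carbon ring. C1 bears a methyl group and the arm made of the methylene C8 and the formyl carbon C9. C4 bears a methyl group and a hydroxyl group. In the product `C[C:1](C[C:4](C)(O)[CH:9]=O)=[CH2:8]` the ring is open. C4-C1 breaks, C9-C8 breaks, and C4-C9 forms, while C1-C8 rises to a double bond. The reacting atoms C4, C1, C8 and C9 make up a ring of four atoms at the saddle point.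

The forecaster reasoned that a four-centre shift should be costly, because the migrating carbon would have to sit between its old and its new partner while a ring bond is being cleaved. It thought that the orbitals could not all overlap well at once. Against this the forecaster argued that opening the small ring should give energy back. It expected the oxygen lone pair of the hydroxyl group to help the carbon next to it as the ring bond lengthens. It also expected the formyl carbon to take up electron density, so that some separation of charge would ease the shift. The forecaster concluded that the barrier would remain demanding all the same. On the position, the forecaster reasoned that ring opening and bond formation would go hand in hand, with the polar help balanced on the two sides, and it expected a central transition state. It expected the forming bond to be somewhat longer there than the breaking bond of the formyl carbon.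

Now the calculation, geometry first. The saddle point shows 2.15 Å for C4-C1 and 1.63 Å for C9-C8 and 2.03 Å for C4-C9 at the transition state. For the bond orders a convention is needed: charges are IAO charges and bond orders are Wiberg bond orders in the IAO basis, at B3LYP-D3(BJ)/def2-SVP on the data set's geometries. The ring bond comes out as C4-C1 with a bond order of 0.22 at the transition state, and the new bond as C4-C9 with a bond order of 0.48. The old bond of the formyl carbon appears as C9-C8 with a bond order of 0.78, beside C1-C8 with a bond order of 1.11. On how far each has changed: C4-C1 has made 77% of its change in bond order, and C9-C8 has made 22% of its change in bond order. For the new bond, C4-C9 has made 51% of its change in bond order. By this measure ring opening runs ahead of bond formation, whereas the forecaster expected the two to go hand in hand. Over the set, the three forming and breaking bonds have made 50% of their change in bond order on average. On the two bonds that break: at the transition state, C9-C8 is less advanced than C4-C1. The charges at the four reacting atoms include a charge of 0.17 e on C4 at the transition state and a charge of -0.30 e on C8.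

The energies need their convention too: unless something else is named, an energy here is an electronic energy at B3LYP-D3/TZVP in the gas phase, and a barrier is counted from the reactant as the data set optimised it on its own. Bond orders and charges are ours, at B3LYP-D3(BJ)/def2-SVP on the geometries of the RGD1 data set; the energies are that set's own, at B3LYP-D3/TZVP; the set assigned the saddle point to this reaction with a trained classifier, and it reports no path followed from it at a DFT level. The data set lists this step in the opposite direction: the side told here as the reactant is the one that it lists as the product, and the barrier told here is counted from the data set's own energies of the saddle point and of that side. The calculation gives a 53.8 kcal/mol barrier in electronic energy at B3LYP-D3/TZVP in the gas phase (above the reactant as the data set optimised it on its own). Between the two sides it gives a reaction energy of -10.6 kcal/mol in electronic energy at B3LYP-D3/TZVP in the gas phase (between the molecules of the two sides, each as the data set optimised it on its own). For the way back it gives a reverse barrier of 64.3 kcal/mol in electronic energy at B3LYP-D3/TZVP in the gas phase (above the product as the data set optimised it on its own).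

The verdicts follow item by item. On the height of the barrier: the blind forecast of 38.0 kcal/mol for the barrier in electronic energy at B3LYP-D3/TZVP in the gas phase (above the reactant as the data set optimised it on its own) came out 15.8 kcal/mol too low. On the position of the saddle point: the blind forecast that the transition state would be central holds: the transition state is central. On the old bond of the formyl carbon: the blind forecast of 2.05 Å for C9-C8 at the transition state came out 0.42 Å too long. On the new bond: the forecast of 2.25 Å for C4-C9 came out 0.22 Å too long.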